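Start with what sits around the reacting atoms in `[H]/N=[C:1]1/CC(=O)[CH:8]([O:7]C)[O:2]1`. The ring has five members. C1 carries an exocyclic imine nitrogen, the ring oxygen O2 and a methylene group that leads on to a ketone. C8 lies between that ketone and O2 and also carries the methoxy oxygen O7, so C8 has two oxygens on it. In the product `[H]/N=[C:1](/CC(=O)[CH:8]=[O:2])[O:7]C` the ring is gone. The methoxy group now stands on C1, and C8 has turned into an aldehyde carbon next to the ketone. Reading the two drawings against each other, C1-O7 forms, C1-O2 breaks and C8-O7 breaks, while C8-O2 rises to a double bond. The reacting atoms C1, O2, C8 and O7 make up a ring of four atoms at the transition state.

What would one expect from the drawings alone? The forecaster reasoned that a four-centre swap of two oxygens would be awkward, and it expected nothing in the starting ring to push the opening along, so the barrier should be high. The forecaster pictured C1 as the electrophilic site and O7 as a nearby lone-pair donor, so that attack of O7 on C1 should open the sequence. It reasoned that positive charge gathering on O7 would then weaken C8-O7. The forecaster thought the neighbouring ketone would make C8 a poor cationic centre, so C8-O7 should not be the bond to go first. It expected one transition state with the new bond largely in place, and the two cleavages would come afterwards as a second stage. Weighing advanced bond making against delayed bond breaking, the forecaster judged that the transition state should be central.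

Now the path itself, from the ring to the open chain. Two conventions are needed: energies are given in electronic energy at B3LYP-D3(BJ)/def2-SVP in the gas phase, unless something else is named, and a barrier is counted from the minimum at the reactant end of the path. Also, the bond orders are of Wiberg's kind, in the IAO basis and the charges are IAO charges.

The place to look on the way up is the pair of oxygens at C1, one attached and one still at a distance. In the calculation, 26% into the stretch of the path in which the bonds change, the electronic energy at B3LYP-D3(BJ)/def2-SVP in the gas phase stands at 42.5 kcal/mol above the minimum at the reactant end of the path; C1-O7 is 2.22 Å long (bond order 0.09), C1-O2 is 1.87 Å long (0.58), C8-O7 is 1.45 Å long (0.88).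

Next, keep an eye on the same three bonds at the top of the profile, where the four-membered arrangement is complete. There, 53% into that stretch the energy stands at 57.6 kcal/mol; C1-O7 is 1.95 Å long (bond order 0.36), C1-O2 is 2.21 Å long (0.21), C8-O7 is 1.62 Å long (0.62). As to the location of the summit, the transition state lies at 53% of the stretch of the path in which the bonds change.

How high is the climb? The path's own top corresponds to a barrier in electronic energy above the minimum at the reactant end of the path at B3LYP-D3(BJ)/def2-SVP in the gas phase that comes to 57.6 kcal/mol. A single-point energy on the same geometries gives a barrier in electronic energy above the minimum at the reactant end of the path at ωB97M-V/def2-TZVP//B3LYP-D3(BJ)/def2-SVP in the gas phase that comes to 60.5 kcal/mol. On the height, the blind forecast of 40.0 kcal/mol for the barrier in electronic energy above the minimum at the reactant end of the path at B3LYP-D3(BJ)/def2-SVP in the gas phase lies 17.6 kcal/mol under the calculated value.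

Do the bonds change as a group or in sequence? For the two bonds at C1, along the path C1-O7 lags behind C1-O2. The forecast that attack of O7 on C1 would open the sequence therefore does not hold, and the new bond is less advanced at the transition state than expected. Along the path C1-O2 changes before C8-O7.

That leaves the remaining points of the forecast. Regarding the two bonds of the methoxy oxygen, the blind forecast that C1-O7 would change before C8-O7 along the path stays open: the calculation does not settle it. The forecast that the path would run in two stages does not hold: the path has a single stage. Finally, for the position of the summit, the forecast that the transition state would be central holds: judged by how far the bond changes have come, the transition state is central.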